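What do the drawn structures say before any energy is asked for? In `Fc1ccccc1[C@@H:5]([C:3]#[CH:2])[O:7][CH:9]=[CH2:8]` the carbon C5 carries three things: a phenyl ring with a fluorine next to the point of attachment, the ethynyl group made of C3 and C2, and the oxygen O7. O7 in turn bears the vinyl group made of C9 and C8. In the product `Fc1ccccc1[CH:5]=[C:3]=[CH:2][CH2:8][CH:9]=[O:7]` the bond C8-C2 forms and the bond O7-C5 breaks. C9-O7 and C3-C5 rise to double bonds, C2-C3 drops from a triple to a double bond, and C8-C9 drops to a single bond. The reacting atoms form a ring of six atoms at the transition state.

How high should the climb be? The forecaster reasoned that the linear ethynyl group would have to bend before bonding at C2 could begin. It reasoned that this bending and the firmness of the ether bond should push the barrier up. The aryl group on C5 was expected to give some of that back, and the fluorine was expected to change little. For the reaction energy, the forecaster argued that a new carbonyl group and a new carbon-carbon bond should pay for the change. It thought that the cumulated double bonds would take back a part of this gain.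

What has to be fixed before a number means anything? The convention: what follows is electronic energy at ωB97M-V/def2-TZVP on geometries from B3LYP-D3(BJ)/def2-SVP in the gas phase wherever nothing else is named, with each barrier counted from the reactant at its lowest located minimum. The saddle point then stands at a 30.4 kcal/mol barrier in electronic energy above the reactant at its lowest located minimum at ωB97M-V/def2-TZVP//B3LYP-D3(BJ)/def2-SVP in the gas phase. On the height of the climb, the blind forecast of 27.0 kcal/mol for the barrier in electronic energy above the reactant at its lowest located minimum at ωB97M-V/def2-TZVP//B3LYP-D3(BJ)/def2-SVP in the gas phase was 3.4 kcal/mol too low. The blind forecast of -14.0 kcal/mol for the reaction energy in electronic energy between the separate, relaxed molecules of the two sides at ωB97M-V/def2-TZVP//B3LYP-D3(BJ)/def2-SVP in the gas phase was 11.1 kcal/mol too high.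

Which kind of energy is meant? Step by step, going from electronic energy to electronic energy with zero-point energy at B3LYP-D3(BJ)/def2-SVP in the gas phase lowers the barrier, counted from the reactant at its lowest located minimum, by 1.9 kcal/mol. For the next kind, going from electronic energy to enthalpy at B3LYP-D3(BJ)/def2-SVP in the gas phase lowers the barrier, counted from the reactant at its lowest located minimum, by 2.0 kcal/mol. With the low modes treated with care, the calculation arrives at a 28.7 kcal/mol barrier in free energy (low modes after Grimme, 1 atm) above the reactant at its lowest located minimum at ωB97M-V/def2-TZVP//B3LYP-D3(BJ)/def2-SVP in the gas phase. The standard state of a free energy for dissolved species is a fixed reference concentration in place of a fixed reference pressure. With that change the same saddle point has a 28.7 kcal/mol barrier in free energy (low modes after Grimme, 1 M) above the reactant at its lowest located minimum at ωB97M-V/def2-TZVP//B3LYP-D3(BJ)/def2-SVP in the gas phase.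

And from where is the count taken? Another starting point yields a 29.2 kcal/mol barrier in electronic energy above the minimum at the reactant end of the path at ωB97M-V/def2-TZVP//B3LYP-D3(BJ)/def2-SVP in the gas phase.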